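`COC[C:6]1=[CH:9][C:8](=O)[C@H:2]1F`

The bond that has to break is C8-C2, in the reaction `COC[C:6]1=[CH:9][C:8](=O)[C@H:2]1F>>COC/[C:6]([CH:9]=[C:8]=O)=[CH:2]/F`. As drawn, from left to right, this step is an electrocyclic ring opening of a cyclobutenone to a vinylketene. The reactant `COC[C:6]1=[CH:9][C:8](=O)[C@H:2]1F` is a four-membered cyclic ketone. Its ring runs through C6, C9, C8 and C2, with a double bond between C6 and C9 and the carbonyl oxygen on C8. C2 is a stereocentre bearing fluorine and hydrogen, and C6 bears a methoxymethyl group. The product `COC/[C:6]([CH:9]=[C:8]=O)=[CH:2]/F` is an open chain, and no pair of atoms is newly joined. C8-C2 is lost, which makes C8 and C2 the two ends of the former ring. C8-C9 rises to a double bond, giving the ketene unit with its oxygen on C8. C6-C2 rises to a double bond, and C9-C6 drops to a single bond. Across C6-C2, fluorine stands trans to the methoxymethyl group as drawn. The comparison is of electronic energies in the gas phase; each reaction energy is taken between the reactant and the product, each at its lowest located minimum; both levels are run on one set of geometries, from B3LYP-D3(BJ)/def2-SVP. The reaction energy of this step is -7.2 kcal/mol at M06-2X/def2-TZVP, -4.6 kcal/mol at ωB97M-V/def2-TZVP: the reaction energy shifts by +2.6 kcal/mol. For this class (919 counted steps), the median shift is +2.5 kcal/mol and eight of ten fall between +2.0 kcal/mol and +3.1 kcal/mol; among those counted, this step lies inside that span. For a further step in this class, the reaction energy at ωB97M-V/def2-TZVP is estimated as the one at M06-2X/def2-TZVP plus 2.5 kcal/mol, allowing 0.6 kcal/mol, as far as that span reaches from the median; that margin is on the change of level alone. Worked on this step, -7.2 kcal/mol plus 2.5 kcal/mol makes -4.7 kcal/mol; the value computed at ωB97M-V/def2-TZVP is -4.6 kcal/mol, a gap of 0.1 kcal/mol, inside the margin.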